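`C[C:4](C)=[N+:3]=[N-:7].COC(=O)[C:2]#[N:6]`

Two bonds must form here, C4-C2 and N7-N6, in `C[C:4](C)=[N+:3]=[N-:7].COC(=O)[C:2]#[N:6]>>COC(=O)[C:2]1=[N:6][N:7]=[N:3][C:4]1(C)C`. Nothing is drawn as breaking. C4-N3 is drawn double on the left and single on the right. C2-N6 is drawn triple on the left and double on the right. Good, I have the bonds. Now the atoms. C4 carries two methyl groups. C2 carries the ester group. N6 is the nitrogen of the cyano group, with C2 as its carbon. N3 stands between C4 and N7. N3 holds the formal plus charge and N7 holds the formal minus charge. Left of the arrow these are two separate molecules. Right of the arrow one ring joins them. I walk round that ring: C2, N6, N7, N3, C4, and back to C2. That makes five ring atoms. Each new bond joins one end of the chain C4, N3, N7 to one end of the C2-N6 unit. The ester group stays on C2, and the two methyl groups stay on C4. I can name the step now.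

The step drawn here, read from left to right, is a 1,3-dipolar cycloaddition of a diazo compound to a nitrile.

I have two things to settle on the way: the place of the transition state, and the order of C4-C2 and N7-N6. I fix the terms for that now. Bond orders are Wiberg bond orders in the IAO basis. Barriers are counted from the complex of the two partners; unless something else is named they are given in electronic energy, in the gas phase, at B3LYP-D3(BJ)/def2-SVP.

Decided: I follow C4-C2 and N7-N6 from here. At 3% of the stretch of the path in which the bonds change the electronic energy at B3LYP-D3(BJ)/def2-SVP in the gas phase is 9.8 kcal/mol above the complex of the two partners, with C4-C2 at 2.63 Å (bond order 0.08), N7-N6 at 2.72 Å (0.05).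

Next I want the saddle point. Where does the transition state lie? The transition state comes at 41% of the stretch of the path in which the bonds change. How high does it stand? The calculation gives a barrier in electronic energy above the complex of the two partners at B3LYP-D3(BJ)/def2-SVP in the gas phase that comes to 15.1 kcal/mol. Beside it stands a barrier in electronic energy above the complex of the two partners at ωB97M-V/def2-TZVP//B3LYP-D3(BJ)/def2-SVP in the gas phase that comes to 16.0 kcal/mol.

What have C4-C2 and N7-N6 done by then, as a pair? The two forming bonds have made 30% of their change in bond order at the transition state, on average: by that measure (under 40% early, over 60% late) it is early; where it lies on the way, in per cent of the stretch, is another measure. Which of the two has come further at that point? At the transition state, N7-N6 is less advanced than C4-C2. Do C4-C2 and N7-N6 change together, or one after the other? Along the path N7-N6 lags behind C4-C2. I pin that down bond by bond. C4-C2 is half changed at 47% of the stretch of the path in which the bonds change, and N7-N6 is half changed at 66% of that stretch. Along the path the bonds change in one stage.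

I stay on the same two bonds, C4-C2 and N7-N6, and move on. At 100% of the stretch of the path in which the bonds change the electronic energy at B3LYP-D3(BJ)/def2-SVP in the gas phase is 8.7 kcal/mol below the complex of the two partners, with C4-C2 at 1.52 Å (bond order 0.95), N7-N6 at 1.56 Å (0.93). The point at 100% of that stretch is not the path's end: its energy stands 2.9 kcal/mol above the minimum at the product end of the path. The calculation finds a -11.6 kcal/mol reaction energy in electronic energy between the minima at the two ends of the path at B3LYP-D3(BJ)/def2-SVP in the gas phase. With the geometries unchanged, a better level, ωB97M-V/def2-TZVP, gives this step a reaction energy of -18.7 kcal/mol.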